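`[H]/[N:1]=[C:6](\C)[C:4]1(C)N[CH:5]1O.[H][H]`

A ring of six reacting atoms, N1, C6, C4, C5, Ha and Hb, stands at the saddle point of this step: `[H]/[N:1]=[C:6](\C)[C:4]1(C)N[CH:5]1O.[H][H]>>C/[C:6]([NH2:1])=[C:4](/C)N[CH2:5]O`

What changes along that ring? Two bonds form and two break. Hb-Ha breaks, and the two hydrogens end up on different atoms. The N1-Hb bond forms at the nitrogen N1, and C5-Ha forms at C5, the carbon that carries the hydroxyl group. C5-C4 breaks. The three-membered ring of the reactant is open in the product. C6-N1 drops to a single bond, and C4-C6 rises to a double bond. Each of C4 and C6 keeps its methyl group.

Where do the structures come from? The saddle point and the minima on both sides were optimised at B3LYP-D3(BJ)/def2-SVP, and every other level named below is a single point on those geometries.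

That leaves two open questions for this one saddle point. How much does the barrier shift from level to level? And how high is it at each of them? Energies are given in electronic energy at B3LYP-D3(BJ)/def2-SVP in the gas phase, unless something else is named, and a barrier is counted from the separated molecules.

What does the dispersion term contribute at the level of the geometry? At B3LYP-D3(BJ)/def2-SVP, in electronic energy, the D3(BJ) dispersion term lowers the barrier, counted from the separated molecules, by 3.1 kcal/mol.

Two further levels remain, each a single point on the same structures. Which shift belongs to M06-2X/def2-TZVP? In electronic energy in the gas phase, the change from B3LYP-D3(BJ)/def2-SVP to M06-2X/def2-TZVP//B3LYP-D3(BJ)/def2-SVP raises the barrier, counted from the separated molecules, by 9.7 kcal/mol.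

And which belongs to ωB97M-V/def2-TZVP? In electronic energy in the gas phase, the change from B3LYP-D3(BJ)/def2-SVP to ωB97M-V/def2-TZVP//B3LYP-D3(BJ)/def2-SVP raises the barrier, counted from the separated molecules, by 8.7 kcal/mol.

With the shifts settled, how high is the barrier itself, level by level and in the same order? Keeping the structures of the saddle point and of the minima on both sides as B3LYP-D3(BJ)/def2-SVP gave them, the barrier in electronic energy above the separated molecules in the gas phase is 55.9 kcal/mol at B3LYP-D3(BJ)/def2-SVP, 59.0 kcal/mol at B3LYP/def2-SVP, 65.5 kcal/mol at M06-2X/def2-TZVP and 64.6 kcal/mol at ωB97M-V/def2-TZVP.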